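The forecaster thought at once of a single ring-closing addition, in which a four-carbon diene would add across the ring double bond of an unsaturated lactone. The drawn reaction is `FC(F)(F)/[CH:2]=[CH:4]/[CH:3]=[CH2:5].O=C1OC[CH:1]=[CH:8]1>>O=C1OC[C@H:1]2[C@H:2](C(F)(F)F)[CH:4]=[CH:3][CH2:5][C@@H:8]12`. As drawn, C5-C8 forms and C2-C1 forms, and the new carbocycle shares the C8-C1 edge with the lactone ring. The trifluoromethyl group stands on C2, while C5 is an unsubstituted methylene end. C8 is bonded to the carbonyl carbon of the lactone, and C1 to its ring methylene group.

The forecaster reasoned that the lactone alkene was an acceptor with only moderate help from its carbonyl group. It reasoned further that the trifluoromethyl group would drain electron density from the diene and weaken it as a donor. The barrier was therefore expected to exceed that of an unsubstituted diene with a simple enone.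

For the two new bonds the forecaster pictured two opposing effects. C1 was thought to be the electrophilic end of the alkene, which would shorten C2-C1 at the saddle point. The forecaster judged that the size of the substituent on C2 and the weaker donor character of that terminus would count for more. C5-C8 was therefore expected to be the shorter of the forming bonds and C2-C1 the longer. The forecaster argued that both bonds would still be distant from their final lengths and that the diene would be only partly reshaped toward the ring. From this the forecaster concluded that the transition state would be central.

For naming the two molecules, partner A is `[CH2:5]=[CH:3]/[CH:4]=[CH:2]/C(F)(F)F`, which bears C2, C3, C4 and C5, and partner B is `O=C1[CH:8]=[CH:1]CO1`, which bears C1 and C8. The located saddle point is the exo one, with the reacting atoms in a ring of six, and it carries a single imaginary frequency of 475i cm-1. The geometry comes before the energy. In the optimised structure the methylene end of partner A stands opposite the carbon next to the carbonyl group, with C5-C8 at 2.26 Å at the transition state. For this contact, the forecast of 2.20 Å for C5-C8 is 0.06 Å shorter than the calculated value and counts as a hit. At the substituted end of partner A the calculation finds C2-C1 at 2.25 Å. The forecast of 2.35 Å for C2-C1 is 0.10 Å longer than the calculated value and counts as a hit.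

On conventions for the energies, the level is ωB97X-D/def2-TZVP//B3LYP-D3(BJ)/def2-SVP in the gas phase and the energies are given in electronic energy, unless something else is named; a barrier is counted from the separated molecules. The climb to the saddle point comes out as a barrier in electronic energy above the separated molecules at ωB97X-D/def2-TZVP//B3LYP-D3(BJ)/def2-SVP in the gas phase that comes to 22.0 kcal/mol. Concerning its height, the blind forecast of 24.0 kcal/mol for the barrier in electronic energy above the separated molecules at ωB97X-D/def2-TZVP//B3LYP-D3(BJ)/def2-SVP in the gas phase lies 2.0 kcal/mol over the calculated value and counts as a hit. The product side is reached with a reaction energy of -43.5 kcal/mol in electronic energy between the separate, relaxed molecules of the two sides at ωB97X-D/def2-TZVP//B3LYP-D3(BJ)/def2-SVP in the gas phase.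

What remains is the place of the saddle point along the path. For the electronic analysis, the charges are IAO charges and the bond orders are of Wiberg's kind, in the IAO basis, at B3LYP-D3(BJ)/def2-SVP. Bond by bond, C5-C8 has made 34% of its change in bond order at the transition state, and C2-C1 has made 36% of its change in bond order. Across the pair, the two forming bonds have made 35% of their change in bond order on average. As to where that puts the saddle point, the blind forecast that the transition state would be central does not hold: this is an early transition state.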